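Bonds to make and break, as drawn in `C[C:4](C)=[CH:1]OC(F)(F)F.C1CC1[C:6](=[O:8])[O:9][OH:7]>>C[C:4]1(C)[C@H:1](OC(F)(F)F)[O:7]1.C1CC1[C:6]([OH:8])=[O:9]`: C4-O7, C1-O7 and H7-O8 are made, O7-H7 and O7-O9 are broken.

As drawn, from left to right, this step is an epoxidation of an alkene by a peracid (the Prilezhaev reaction).

The left side holds two molecules. The alkene `C[C:4](C)=[CH:1]OC(F)(F)F` has its double bond between C4 and C1. C4 carries two methyl groups; C1 carries one hydrogen and an oxygen that bears a trifluoromethyl group. The peracid `C1CC1[C:6](=[O:8])[O:9][OH:7]` carries a cyclopropyl group on C6. C6 has a double bond to O8 and a single bond to O9, and the chain runs on from O9 to O7, which holds H7.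

The right side also holds two molecules. The epoxide `C[C:4]1(C)[C@H:1](OC(F)(F)F)[O:7]1` is a three-membered ring. Its ring atoms are C4 and C1, with O7 bridging them: O7 leaves its partner O9 and passes to the alkene. C4-C1 drops to a single bond. C1 is drawn as a stereocentre in the epoxide, with one defined configuration. The other product is the carboxylic acid `C1CC1[C:6]([OH:8])=[O:9]`. H7 passes from O7 to O8, which is now the hydroxyl oxygen of the acid. C6-O8 drops to a single bond, and O9-C6 rises to a double bond, with O9 as the carbonyl oxygen.

The energies are electronic, in the gas phase; the geometries come from B3LYP-D3(BJ)/def2-SVP and stay the same at both levels; reaction energies are differences between the separate, relaxed molecules of the two sides.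

This step's reaction energy is -52.7 kcal/mol at B3LYP-D3(BJ)/def2-SVP and -55.1 kcal/mol at ωB97M-V/def2-TZVP: a shift of -2.4 kcal/mol.

In this class, with 503 steps counted, the shift has a median of -2.0 kcal/mol, eight of ten from -2.8 kcal/mol to -1.4 kcal/mol; among those counted, this step lies inside that span.

For a further step in this class, take 2.0 kcal/mol off its reaction energy at B3LYP-D3(BJ)/def2-SVP to estimate the one at ωB97M-V/def2-TZVP; the margin is 0.8 kcal/mol (how far the span above reaches from its median); the margin tells how well the one level can stand in for the other in this class, not how accurate either is.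

Worked on this step, -52.7 kcal/mol less 2.0 kcal/mol makes -54.7 kcal/mol; at ωB97M-V/def2-TZVP the calculation gives -55.1 kcal/mol, 0.4 kcal/mol away, inside the margin.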